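The forecaster could see the structures, the bonds that change, the level, the medium and the question asked, and no number of the calculation. The reactant `N#Cc1cc[c:3]([CH-:8][O:2][CH2:7][CH:1]=[CH2:4])cc1` carries a formal negative charge on C8, which stands between the ring atom C3 and O2. O2 is joined to C7, C7 to C1, and C1 is double-bonded to C4. A cyano group stands para on the ring. In the product `N#Cc1cc[c:3]([C@H:8]([CH2:4][CH:1]=[CH2:7])[O-:2])cc1` the formal charge sits on O2. C4-C8 forms, C7-O2 breaks, C1-C7 rises to a double bond and C4-C1 drops to a single bond. The drawings give no energy and no distance for the point between these two structures.

The forecaster reasoned that an alkoxide was far more stable than a carbanion. It mistakenly reasoned that a new carbon-carbon single bond in place of a carbon-oxygen one should add to the driving force, though the two kinds of bond are about equally strong, and it concluded that the step should be strongly exothermic. The saddle point should therefore stand early on the path and resemble the reactant. The forecaster judged that the aryl ring and the cyano group made C8 a stabilized and soft nucleophile. The forecaster argued that this stabilization should raise the barrier relative to a bare carbanion. The forecaster reasoned that an intramolecular shift with a favourable geometry should still keep the climb within bounds, and it guessed a figure from those two considerations. An early saddle point would mean that the forming bond C4-C8 was still long. The breaking bond C7-O2 would be moderately stretched from its equilibrium value. The forecaster guessed a length for each.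

The height of the climb comes next. The level is ωB97M-V/def2-TZVP//B3LYP-D3(BJ)/def2-SVP in the gas phase and the energies are given in electronic energy, unless something else is named; a barrier is counted from the minimum at the reactant end of the path. On the geometries optimised at B3LYP-D3(BJ)/def2-SVP, the saddle point's and those of the minima on both sides, the barrier in electronic energy above the minimum at the reactant end of the path in the gas phase comes to 7.9 kcal/mol at B3LYP-D3(BJ)/def2-SVP, 7.2 kcal/mol at B3LYP-D3(BJ)/6-31G(d), 14.1 kcal/mol at M06-2X/6-311+G(d,p), 15.1 kcal/mol at M06-2X/6-31G(d) and 15.7 kcal/mol at ωB97M-V/def2-TZVP. The blind forecast of 16.0 kcal/mol for the barrier in electronic energy above the minimum at the reactant end of the path at ωB97M-V/def2-TZVP//B3LYP-D3(BJ)/def2-SVP in the gas phase was 0.3 kcal/mol too high, which counts as a hit.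

The medium was varied as well. Going from the gas phase to the SMD (solvation model based on density) continuum model of toluene at B3LYP-D3(BJ)/def2-SVP, in electronic energy, raises the barrier, counted from the reactant at its lowest located minimum, by 1.4 kcal/mol. Going from the gas phase to the SMD (solvation model based on density) continuum model of acetonitrile at B3LYP-D3(BJ)/def2-SVP, in electronic energy, raises the barrier, counted from the reactant at its lowest located minimum, by 3.1 kcal/mol. For the step as a whole, the calculation has a reaction energy in electronic energy between the minima at the two ends of the path at ωB97M-V/def2-TZVP//B3LYP-D3(BJ)/def2-SVP in the gas phase that comes to -13.2 kcal/mol.

What does the saddle point look like? The optimised structure has a single imaginary frequency of 428i cm-1. C7-O2 makes up 100% of the stretching of the two forming and breaking bonds in the imaginary mode, and C4-C8 makes up 0% of the stretching of the two forming and breaking bonds in the imaginary mode. The bond that breaks enters the step with a C7-O2 distance of 1.42 Å at the reactant end of the path, and the saddle point has a C7-O2 distance of 1.82 Å at the transition state. On this bond, the forecast of 1.95 Å for C7-O2 was 0.13 Å too long, which counts as a hit. The new bond stands at a C4-C8 distance of 2.92 Å. The forecast of 2.35 Å for C4-C8 was 0.57 Å too short. The path ends with a C4-C8 distance of 1.58 Å at the product end of the path.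

How far have the bonds come at this point? The charges are IAO charges and the bond orders are of Wiberg's kind, in the IAO basis, at B3LYP-D3(BJ)/def2-SVP. The saddle point has a C4-C8 bond order of 0.10 at the transition state and a C7-O2 bond order of 0.54. The carbon-carbon bonds around them show a C1-C7 bond order of 1.25, a C4-C1 bond order of 1.70 and a C8-C3 bond order of 1.34. At the carbon that bears the formal charge in the drawn reactant, the calculation has a charge of -0.14 e on C8 at the reactant end of the path and a charge of -0.01 e on C8 at the transition state. The oxygen shows a charge of -0.38 e on O2 at the reactant end of the path and a charge of -0.43 e on O2 at the transition state. C4-C8 has made 11% of its change in bond order, and C7-O2 has made 45% of its change in bond order. On average the two forming and breaking bonds stand at 28% of their change in bond order. As for where the saddle point stands on the path, the blind forecast that the transition state would be early holds: the saddle point is early.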